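Four paths start from the same pair of structures, the dipole `CC(=O)/[CH:2]=[N+:9](/C)[O-:4]` and the alkene `C/[CH:7]=[CH:6]/CC#N`. In the dipole, C2 carries the acetyl group and a double bond to N9; N9 carries a methyl group and O4, with the formal positive charge on N9 and the formal negative charge on O4. In the alkene, a double bond joins C6 and C7; C7 carries a methyl group and C6 carries a cyanomethyl group. Each path joins C2 and O4 to the two alkene carbons, and a five-membered ring closes that holds C2, N9, O4, C7 and C6. C2-N9 drops to a single bond, and C6-C7 drops to a single bond.

The paths part in two ways. One is the pairing of the ends. On the methyl-bearing carbon at oxygen paths, O4-C7 and C2-C6 form, as in `CC(=O)/[CH:2]=[N+:9](/C)[O-:4].C/[CH:7]=[CH:6]/CC#N>>CC(=O)[C@H:2]1[N:9](C)[O:4][C@@H:7](C)[C@@H:6]1CC#N`. On the methyl-bearing carbon at carbon paths, C2-C7 and O4-C6 form, as in `CC(=O)/[CH:2]=[N+:9](/C)[O-:4].C/[CH:7]=[CH:6]/CC#N>>CC(=O)[C@H:2]1[N:9](C)[O:4][C@H:6](CC#N)[C@H:7]1C`. The other is a shape word for the transition state, with methyl as the reference group on the alkene: endo has it on the side of the dipole's middle atom, exo away from it. Each pairing comes with an exo and an endo path, and all four transition states are s-trans at the carbonyl group on C2. The four products are `CC(=O)[C@@H:2]1[C@@H:6](CC#N)[C@H:7](C)[O:4][N:9]1C` from the exo methyl-bearing carbon at oxygen path, `CC(=O)[C@@H:2]1[C@H:7](C)[C@@H:6](CC#N)[O:4][N:9]1C` from the exo methyl-bearing carbon at carbon path, `CC(=O)[C@@H:2]1[C@@H:7](C)[C@H:6](CC#N)[O:4][N:9]1C` from the endo methyl-bearing carbon at carbon path and `CC(=O)[C@@H:2]1[C@H:6](CC#N)[C@@H:7](C)[O:4][N:9]1C` from the endo methyl-bearing carbon at oxygen path. Each product keeps the acetyl group on C2 and the methyl group on N9, and C2, C6 and C7 are stereocentres as drawn. Which barrier does each path show, and what sets the four transition states apart?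

The charges are IAO charges and the bond orders are of Wiberg's kind, in the IAO basis, at B3LYP-D3(BJ)/def2-SVP. How far have the two new bonds come at each transition state? For the pairing that joins O4 to C7, C2-C6 stands at 41% of its change in bond order at the transition state of the exo methyl-bearing carbon at oxygen path, and O4-C7 stands at 43% of its change in bond order. For the pairing that joins O4 to C6, C2-C7 stands at 42% of its change in bond order at the transition state of the exo methyl-bearing carbon at carbon path, and O4-C6 stands at 41% of its change in bond order. That pairing also has an endo member, where C2-C7 stands at 41% of its change in bond order at the transition state of the endo methyl-bearing carbon at carbon path, and O4-C6 stands at 37% of its change in bond order. The endo member of the pairing that joins O4 to C7 completes the set: C2-C6 stands at 38% of its change in bond order at the transition state of the endo methyl-bearing carbon at oxygen path, and O4-C7 stands at 41% of its change in bond order.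

Now the heights of these four saddle points. Unless something else is named, barriers are counted from the separated molecules and given in electronic energy, in the gas phase, at ωB97M-V/def2-TZVP//B3LYP-D3(BJ)/def2-SVP. The calculation places the four paths in rising order of the barrier in electronic energy above the separated molecules at ωB97M-V/def2-TZVP//B3LYP-D3(BJ)/def2-SVP in the gas phase: the exo methyl-bearing carbon at oxygen path, 13.4 kcal/mol; the endo methyl-bearing carbon at carbon path, 15.1 kcal/mol, and the exo methyl-bearing carbon at carbon path, 15.5 kcal/mol, and the endo methyl-bearing carbon at oxygen path, 15.8 kcal/mol, about the same. The exo methyl-bearing carbon at oxygen path is favoured over the endo methyl-bearing carbon at carbon path, of the paths computed, and the barrier in electronic energy above the separated molecules at ωB97M-V/def2-TZVP//B3LYP-D3(BJ)/def2-SVP in the gas phase of the endo methyl-bearing carbon at carbon path lies 1.7 kcal/mol above that of the exo methyl-bearing carbon at oxygen path. Against the same reference, the barrier in electronic energy above the separated molecules at ωB97M-V/def2-TZVP//B3LYP-D3(BJ)/def2-SVP in the gas phase of the exo methyl-bearing carbon at carbon path lies 2.1 kcal/mol above that of the exo methyl-bearing carbon at oxygen path, and the barrier in electronic energy above the separated molecules at ωB97M-V/def2-TZVP//B3LYP-D3(BJ)/def2-SVP in the gas phase of the endo methyl-bearing carbon at oxygen path lies 2.4 kcal/mol above that of the exo methyl-bearing carbon at oxygen path. The series spans a range of 2.4 kcal/mol between the lowest and the highest value of the barrier in electronic energy above the separated molecules at ωB97M-V/def2-TZVP//B3LYP-D3(BJ)/def2-SVP in the gas phase in the series.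

Where on its way does each transition state stand? The transition state of the exo methyl-bearing carbon at oxygen path is central, and the transition state of the exo methyl-bearing carbon at carbon path is central. In the endo pair, the transition state of the endo methyl-bearing carbon at oxygen path is early, and the transition state of the endo methyl-bearing carbon at carbon path is early.

What of the balance between the two new bonds? At the transition state of the exo methyl-bearing carbon at oxygen path, O4-C7 and C2-C6 are about equally far along, and C2-C7 and O4-C6 are about equally far along at the transition state of the exo methyl-bearing carbon at carbon path. Among the endo paths, O4-C7 and C2-C6 are about equally far along at the transition state of the endo methyl-bearing carbon at oxygen path.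

What charges do the alkene carbons carry at these saddle points? The optimised structures have C6 with a charge of -0.17 e at the transition state of the exo methyl-bearing carbon at oxygen path beside C7 with a charge of -0.04 e. Then come C7 with a charge of -0.16 e at the transition state of the exo methyl-bearing carbon at carbon path and C6 with a charge of -0.06 e. Next stand C7 with a charge of -0.14 e at the transition state of the endo methyl-bearing carbon at carbon path and C6 with a charge of -0.07 e. The set closes with C6 with a charge of -0.17 e at the transition state of the endo methyl-bearing carbon at oxygen path and C7 with a charge of -0.03 e.

How do the four products compare with the starting pair? In rising order of the reaction energy in electronic energy between the separate, relaxed molecules of the two sides at ωB97M-V/def2-TZVP//B3LYP-D3(BJ)/def2-SVP in the gas phase: the exo methyl-bearing carbon at oxygen path, -35.4 kcal/mol; the endo methyl-bearing carbon at carbon path, -33.8 kcal/mol; the exo methyl-bearing carbon at carbon path, -32.6 kcal/mol, and the endo methyl-bearing carbon at oxygen path, -32.4 kcal/mol, about the same.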